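The forecaster's first thought on seeing the two structures is that a three-atom unit should add across a double bond in one go. Let us put the atoms on the board so that we all speak of the same things: partner A is `[CH2-:3][N+:4]#[C:9]C`, which bears C3, N4 and C9, and partner B is `[CH2:5]=[CH:2]N(C)C`, which bears C2 and C5. The whole change is `C[C:9]#[N+:4][CH2-:3].CN(C)[CH:2]=[CH2:5]>>CN(C)[C@@H:2]1[C:9](C)=[N:4][CH2:3][CH2:5]1`. In the drawing, C9-C2 forms and C3-C5 forms, and the product `C[C:9]1=[N:4][CH2:3][CH2:5][C@@H:2]1N(C)C` holds a five-membered ring with the dimethylamino group on C2 and a methyl group on C9.

Now the reasoning toward the barrier. The forecaster reasoned that the ylide would be a nucleophilic species that should react fastest with alkenes poor in electrons. It reasoned that the dimethylamino group would push density onto the terminal methylene carbon of the alkene, so the orbital match was expected to be poorer. On the other side of the ledger, the forecaster thought that the making of two new single bonds should release a great deal of energy. From these two considerations it expected a barrier above what such an ylide would show with an acceptor alkene, yet still an accessible one.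

Then the geometry. The forecaster argued that C9 would carry the electrophilic character of the ylide, and that the nitrogen lone pair next to C2 could stabilise developing charge. It expected C9-C2 to be the tighter of the two contacts at the saddle point. The contact C3-C5 was thought to be the reluctant one, and it should stand at a greater distance. The forecaster concluded that the saddle point would come early on the path, since the energy release was expected to be great and both new bonds should still be long.

We turn to the calculation, and we start with the geometry of the saddle point. It is a genuine one, with a single imaginary frequency of 402i cm-1. The optimised structure has C9-C2 at 2.35 Å at the transition state. On this carbon-carbon contact: the forecast of 2.25 Å for C9-C2 was 0.10 Å too short, which counts as a hit. At the other end of the ylide we find C3-C5 at 2.48 Å. The forecast of 2.55 Å for C3-C5 was 0.07 Å too long, which counts as a hit. For a sense of the distance still to travel, the ring in its finished form shows C9-C2 at 1.53 Å at the product end of the path and C3-C5 at 1.55 Å.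

How is the motion through the saddle point shared between the two contacts? In the mode itself, C3-C5 makes up 64% of the stretching of the two forming bonds in the imaginary mode.

Lengths are one measure, bond orders another, and before we write any on the board we fix the convention: bond orders are Wiberg bond orders in the IAO basis and charges are IAO charges, at B3LYP-D3(BJ)/def2-SVP. By that measure the bond order of C9-C2 at the transition state, 0.25, and that of C3-C5, 0.27, are about the same. The bonds that give way can be read in the same manner: the saddle point has C2-C5 with a bond order of 1.60 at the transition state and C3-N4 with a bond order of 1.41; N4-C9 also gives way, going from a triple to a double bond in the drawing. As for the course of the whole path, along the path the bonds change in one stage. Expressed as progress, on average the two forming bonds stand at 26% of their change in bond order at the transition state. Regarding the place of the saddle point on the path, the blind forecast that the transition state would be early holds: the transition state is early.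

What passes between the two molecules at this point? In the count of charge, partner A has given up 0.07 e of charge at the transition state. The orbital energies belong beside that number: the gap from the HOMO of partner A to the LUMO of partner B at B3LYP-D3(BJ)/def2-SVP, 6.4 eV, is larger than the gap from the HOMO of partner B to the LUMO of partner A at B3LYP-D3(BJ)/def2-SVP, 5.1 eV.

Now we come to the energies. We write the convention in the corner of the board: the level is ωB97M-V/def2-TZVP//B3LYP-D3(BJ)/def2-SVP in the gas phase and the energies are given in electronic energy, unless something else is named; a barrier is counted from the separated molecules. The thermodynamic side comes out as a -72.7 kcal/mol reaction energy in electronic energy between the separate, relaxed molecules of the two sides at ωB97M-V/def2-TZVP//B3LYP-D3(BJ)/def2-SVP in the gas phase. What does it cost to bring the two molecules into the shapes they have at the saddle point, and what do they get back? At the level of the geometry, the 14.1 kcal/mol of electronic energy to distort partner A, the 5.5 kcal/mol of electronic energy to distort partner B and the electronic interaction energy of -10.6 kcal/mol between them add up to the barrier of 9.0 kcal/mol in electronic energy above the separated molecules at B3LYP-D3(BJ)/def2-SVP in the gas phase. The refined single-point energy on the same geometry yields an 11.3 kcal/mol barrier in electronic energy above the separated molecules at ωB97M-V/def2-TZVP//B3LYP-D3(BJ)/def2-SVP in the gas phase. For the height of the climb, the blind forecast of 12.0 kcal/mol for the barrier in electronic energy above the separated molecules at ωB97M-V/def2-TZVP//B3LYP-D3(BJ)/def2-SVP in the gas phase was 0.7 kcal/mol too high, which counts as a hit.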